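What does the transition state look like when `CS[C:3](=[S:7])[O:4][C@@H:6](C(C)(C)C)[CH2:2][N+](=O)[O-]>>CS[C:3]([SH:7])=[O:4].CC(C)(C)/[CH:6]=[CH:2]\[N+](=O)[O-]` runs from left to right, and how high is its barrier?

The forecaster pictured the thiocarbonyl sulfur S7 reaching back to take H2 from C2 in the same step that opens C6-O4. You can follow that thought on the drawing. C6 carries the tert-butyl group and O4, and the neighbouring C2 carries the nitro group and H2. O4 links C6 to C3, and C3 bears S7 and the sulfur-bound methyl group. Reading across the arrow, H2-S7 forms, while H2-C2 and C6-O4 break. C2-C6 rises to a double bond, O4-C3 rises to a double bond, and C3-S7 drops to a single bond. The six atoms S7, C3, O4, C6, C2 and H2 make up the ring of the transition state.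

The step drawn here, read from left to right, is a Chugaev elimination.

Now let us stay with the forecaster a little longer, since all it had was this drawing. The forecaster judged the nitro group on C2 to be the decisive feature. It reasoned that this group would make H2 strongly acidic and would stabilize negative charge at C2. The hydrogen transfer to S7 was expected to run ahead of the cleavage of C6-O4. The forecaster pictured carbanion-like character at C2 in the transition state. The forecaster assumed that breaking the carbon-hydrogen bond would be the hardest part of the step, so the nitro group should lower the barrier. It also reasoned that the cis alkene among the products would give back part of that gain. At the transition state, H2-C2 should be clearly stretched and C6-O4 should be only moderately lengthened. The forecaster concluded that a hydrogen in advance and a partly broken C6-O4 would add up to a central transition state overall.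

Now for what the calculation gives, one item at a time. Barriers are counted from the minimum at the reactant end of the path; unless something else is named they are given in electronic energy, in the gas phase, at ωB97X-D/def2-TZVP//B3LYP-D3(BJ)/def2-SVP. For the step as a whole, the calculation arrives at a reaction energy of 15.0 kcal/mol in electronic energy between the minima at the two ends of the path at ωB97X-D/def2-TZVP//B3LYP-D3(BJ)/def2-SVP in the gas phase. Next comes the climb itself, and here several methods can be set side by side. With the saddle point and the minima on both sides kept as optimised at B3LYP-D3(BJ)/def2-SVP, the barrier in electronic energy above the minimum at the reactant end of the path in the gas phase comes to 40.4 kcal/mol at B3LYP-D3(BJ)/def2-SVP, 42.0 kcal/mol at PBE0-D3(BJ)/def2-TZVP, 47.5 kcal/mol at ωB97M-V/def2-TZVP, 47.0 kcal/mol at ωB97X-D/def2-SVP and 45.7 kcal/mol at ωB97X-D/def2-TZVP. The blind forecast of 32.0 kcal/mol for the barrier in electronic energy above the minimum at the reactant end of the path at ωB97X-D/def2-TZVP//B3LYP-D3(BJ)/def2-SVP in the gas phase came out 13.7 kcal/mol too low.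

Does a surrounding medium alter that picture of the climb? Going from the gas phase to a conductor-like polarizable continuum model of acetonitrile at B3LYP-D3(BJ)/def2-SVP, in electronic energy, lowers the barrier, counted from the reactant at its lowest located minimum, by 1.1 kcal/mol. For the other medium tried, going from the gas phase to a conductor-like polarizable continuum model of toluene at B3LYP-D3(BJ)/def2-SVP, in electronic energy, moves the barrier, counted from the reactant at its lowest located minimum, by 0.6 kcal/mol, which counts as about the same.

Let us walk around the ring now, and start at the sulfur. The new bond to hydrogen appears in the optimised structure with H2-S7 measuring 1.65 Å at the transition state, on its way to H2-S7 measuring 1.35 Å at the product end of the path. On the carbon side of the same hydrogen, the path starts with H2-C2 measuring 1.10 Å at the reactant end of the path and reaches the transition state with H2-C2 measuring 1.35 Å at the transition state. The forecast of 1.40 Å for H2-C2 came out 0.05 Å too long, which counts as a hit. The carbon-oxygen bond is the next one to look at. The path starts with C6-O4 measuring 1.44 Å at the reactant end of the path and reaches the transition state with C6-O4 measuring 2.08 Å at the transition state. The forecast of 1.85 Å for C6-O4 came out 0.23 Å too short.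

Lengths tell only part of the story, so we turn to the electrons. By bond order is meant the Wiberg bond order in the IAO basis, by charge the IAO charge, at B3LYP-D3(BJ)/def2-SVP. The three bonds that form or break show a bond order of 0.46 for H2-S7 at the transition state, a bond order of 0.46 for H2-C2 and a bond order of 0.29 for C6-O4. The remaining three ring bonds show a bond order of 1.32 for C2-C6, a bond order of 1.53 for O4-C3 and a bond order of 1.24 for C3-S7. The bond order of H2-C2 at the transition state, 0.46, is larger than that of C6-O4, 0.29. At the oxygen, the path starts with O4 with a charge of -0.29 e at the reactant end of the path and reaches the saddle region with O4 with a charge of -0.42 e at the transition state.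

How far has each bond come, then? H2-S7 has made 47% of its change in bond order. H2-C2 has made 50% of its change in bond order. C6-O4 has made 68% of its change in bond order. The forecast that the hydrogen transfer would run ahead of the cleavage of C6-O4 does not hold: by bond order, C6-O4 is further along. At the transition state, H2-C2 and H2-S7 are about equally far along. The path runs in one stage. The three forming and breaking bonds have made 55% of their change in bond order on average at the transition state. The blind forecast that the transition state would be central holds: the saddle point is central.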